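`CCC(=O)[C:1]1=[CH:4][C@@H:9](c2ccccc2)[N:6]=[N:5][CH2:2]1>>CCC(=O)[C:1](/[CH:4]=[CH:9]/c1ccccc1)=[CH2:2].[N:6]#[N:5]`

`COC(=O)O[C:1]1=[CH:4][C@H:9](c2ccccc2)[N:6]=[N:5][CH2:2]1>>COC(=O)O[C:1](/[CH:4]=[CH:9]/c1ccccc1)=[CH2:2].[N:6]#[N:5]`

Each of the two reactions drawn here, read from left to right, is a retro-Diels-Alder loss of dinitrogen from a 3,6-dihydropyridazine to a diene.

Apart from the opposite configurations drawn at C9, the single change between the two structures is the group on C1: the propanoyl member carries a propanoyl group there, bound through its carbonyl carbon, and the methoxycarbonyloxy member carries a methoxycarbonyloxy group, bound through an oxygen atom. The hand drawn is arbitrary, since each reactant and its mirror image give the same diene over the same barrier. Each reactant is a six-membered ring with two neighbouring nitrogen atoms and one phenyl substituent. Around the ring, C1 is double-bonded to C4, C4 is bonded to C9, C9 carries the phenyl group and is bonded to N6, N6 is double-bonded to N5, N5 is bonded to the methylene carbon C2, and C2 closes the ring at C1. In both reactions C9-N6 and C2-N5 break, and no new bond between previously unbonded atoms forms. N5-N6 becomes a triple bond, C9-C4 rises to a double bond, C1-C2 rises to a double bond, and C4-C1 drops to a single bond. The varied group sits on C1, which neither gains nor loses a bonded neighbour; C1 is bonded to C2, an atom that loses its bond to N5, and stands two bonds from C9. Each reaction gives dinitrogen, made up of N5 and N6, and an open-chain diene. In that diene C2 is a terminal methylene group on C1, and the double bond between C4 and C9 bears the phenyl group on C9.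

The geometries come from B3LYP-D3(BJ)/def2-SVP for both kinds of energy, the harmonic frequencies from the same level; the barriers are given at B3LYP-D3(BJ)/def2-SVP, in the gas phase, all of them; a gap is called only where it is larger than 1.0 kcal/mol; the zero of both barriers is the reactant at its lowest located minimum; 298.15 K and 1 atm, ideal gas, are the conditions of the free energies.

The propanoyl member comes to a barrier of 5.2 kcal/mol in electronic energy, the methoxycarbonyloxy member to one of 8.6 kcal/mol: the propanoyl member has the lower barrier, by 3.4 kcal/mol.

In free energy the calculation gives 3.3 kcal/mol for the propanoyl member and 6.3 kcal/mol for the methoxycarbonyloxy member, a gap of 3.0 kcal/mol with the propanoyl member as the lower.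

With the change of the kind of energy the propanoyl member's barrier moves by -1.9 kcal/mol and the methoxycarbonyloxy member's by -2.3 kcal/mol; the gap between the two, counted as the methoxycarbonyloxy member's barrier less the propanoyl member's, changes from +3.4 kcal/mol to +3.0 kcal/mol, by 0.4 kcal/mol.

Among 315 counted pairs that 253 reactions of the class form, a gap moves by 0.4 kcal/mol in the median where a barrier moves by 1.8 kcal/mol (sizes alone), and by 0.7 kcal/mol or less in eight pairs of ten; 144 of the pairs have a gap that is called in electronic energy: in free energy the order is kept in 120 of these, turned round in none and too close to call in 24; the count takes in this pair too.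

Should a further pair of this class come up, what the gap is in electronic energy serves as the estimate in free energy, and eight of ten stay within 0.7 kcal/mol of that; a barrier by itself moves by 1.8 kcal/mol in the median, at least twice as far as a gap (0.4 kcal/mol); these numbers leave aside how near the harmonic treatment comes to the truth.

This pair's gap moves by 0.4 kcal/mol, within the allowance of 0.7 kcal/mol; the pair's order holds: the propanoyl member has the lower barrier in electronic energy and in free energy.

How often such an estimate holds was counted on some computed cases of the class; for further cases it may hold less often.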